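`F[C:9]F.C[C:1](C)=[CH:7]c1ccco1`

On the alkene side, two methyl groups sit on C1, while C7 carries one hydrogen and a furan ring, joined through the ring carbon next to oxygen: `C[C:1](C)=[CH:7]c1ccco1`. The other reactant, `F[C:9]F`, is difluorocarbene, with two fluorine atoms on C9 and no other substituent. The product is `C[C:1]1(C)[C:9](F)(F)[C@H:7]1c1ccco1`. As drawn, from left to right, this step is an addition of a singlet carbene to an alkene (cyclopropanation).

Two molecules stand on the left and one stands on the right. The furan ring is a five-membered ring of four carbon atoms and one oxygen atom. The product also holds a three-membered carbon ring, and this ring is the new feature of the drawing. The bond C9-C1 forms, and the bond C9-C7 forms. C1-C7 drops to a single bond. No bond breaks in the drawn step. On the product side, C1 has four carbon neighbours: the two methyl carbons, C7 and C9. C9 has two carbon neighbours and two fluorine neighbours. C7 has three carbon neighbours, counting the furan ring carbon, and one hydrogen, and it is the one stereocentre drawn in the product.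

The geometries come from B3LYP-D3(BJ)/def2-SVP and stay the same at both levels; the energies are electronic, in the gas phase; each reaction energy is taken between the separate, relaxed molecules of the two sides. From B3LYP-D3(BJ)/def2-SVP to ωB97M-V/def2-TZVP this step's reaction energy goes from -51.8 kcal/mol to -48.7 kcal/mol: a shift of +3.1 kcal/mol. Within the class, over 134 counted steps, the median shift is +5.1 kcal/mol and eight of ten fall between +3.1 kcal/mol and +5.7 kcal/mol; among those counted, this step lies at the lower end of that span. For a further step in this class, add 5.1 kcal/mol to the value at B3LYP-D3(BJ)/def2-SVP, and the result estimates its reaction energy at ωB97M-V/def2-TZVP; the margin is 2.0 kcal/mol, that span's farthest reach from its median; it is the shift's spread that the margin measures: how near either level comes to the true value is another matter. On this step: -51.8 kcal/mol plus 5.1 kcal/mol gives -46.7 kcal/mol, against -48.7 kcal/mol at ωB97M-V/def2-TZVP, 2.0 kcal/mol away, inside the margin.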